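The question: how high is the barrier for each of the two orientations in which `COC(=O)C(C)=[N+]=[N-]` can add to `C#CC(F)(F)F`, and what distinguishes the two transition states?

Start with the groups on the reacting atoms, as labelled in `COC(=O)[C:7](C)=[N+:2]=[N-:9]` and `FC(F)(F)[C:6]#[CH:5]`. The diazo carbon C7 bears a methyl group and an ester group. It is bonded to the central nitrogen N2, which is bonded to the terminal nitrogen N9, and N9 bears no substituent. On the alkyne, C6 bears the trifluoromethyl group and C5 bears one hydrogen. Each molecule offers two reacting ends, C7 and N9 on one side, C5 and C6 on the other, and there are two ways to pair them. Either product is drawn with a ring of five atoms.

On the path named substituted carbon at nitrogen, C7-C5 forms and N9-C6 forms, which gives `COC(=O)[C@@:7]1(C)[CH:5]=[C:6](C(F)(F)F)[N:9]=[N:2]1`. Here the carbon with the trifluoromethyl group ends up bonded to nitrogen. On the path named substituted carbon at carbon, C7-C6 forms and N9-C5 forms, which gives `COC(=O)[C@:7]1(C)[N:2]=[N:9][CH:5]=[C:6]1C(F)(F)F`. Here that carbon ends up bonded to C7, the carbon with the methyl and ester groups. In both, C7-N2 drops to a single bond and C5-C6 drops to a double bond.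

The forecaster reasoned that the filled orbital of the diazo compound would meet the empty orbital of the alkyne. It reasoned that the filled orbital would have its largest lobe on C7 and not on N9. The forecaster thought that the empty orbital would have its largest lobe on the unsubstituted C5. The forecaster expected that this match would join C7 to C5 and leave N9 to bond to C6. It argued that bonding C7 to C5 would keep the trifluoromethyl group away from the methyl and ester groups. It thought that the small N9 end would tolerate the trifluoromethyl neighbour. The forecaster expected that the substituted carbon at nitrogen path would have the lower barrier.

Unless something else is named, an energy here is an electronic energy at ωB97M-V/def2-TZVP on geometries from B3LYP-D3(BJ)/def2-SVP in the gas phase, and a barrier is counted from the separated molecules. Concerning the barriers, the blind forecast that the substituted carbon at nitrogen path would have the lower barrier does not hold: the barrier in electronic energy above the separated molecules at ωB97M-V/def2-TZVP//B3LYP-D3(BJ)/def2-SVP in the gas phase on the substituted carbon at carbon path, 13.5 kcal/mol, and that on the substituted carbon at nitrogen path, 12.6 kcal/mol, are about the same. On the gap itself, the barrier in electronic energy above the separated molecules at ωB97M-V/def2-TZVP//B3LYP-D3(BJ)/def2-SVP in the gas phase of the substituted carbon at nitrogen path and that of the substituted carbon at carbon path lie 0.9 kcal/mol apart, which counts as about the same. As a verdict between the two, the substituted carbon at nitrogen path and the substituted carbon at carbon path lie too close to name a winner.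

The products come next. For `COC(=O)[C@@]1(C)C=C(C(F)(F)F)N=N1` the calculation has a reaction energy of -53.1 kcal/mol in electronic energy between the separate, relaxed molecules of the two sides at ωB97M-V/def2-TZVP//B3LYP-D3(BJ)/def2-SVP in the gas phase on the substituted carbon at nitrogen path. For `COC(=O)[C@]1(C)N=NC=C1C(F)(F)F` it has a reaction energy of -54.1 kcal/mol in electronic energy between the separate, relaxed molecules of the two sides at ωB97M-V/def2-TZVP//B3LYP-D3(BJ)/def2-SVP in the gas phase on the substituted carbon at carbon path.

What distinguishes the transition states? In the calculation the ester carbonyl group is s-trans to the reacting C7-N2 double bond at both saddle points, and the reacting atoms form a ring of five atoms. Bond orders are Wiberg bond orders in the IAO basis and charges are IAO charges, at B3LYP-D3(BJ)/def2-SVP. On position along the path, the transition state is early in both paths. With respect to progress at the two diazo ends, the two paths are about the same in the mean share of their change in bond order that the two forming bonds have made, the charge on C7 and the charge on N9, all at the transition state. A further measure for each path is its synchronicity. The synchronicity at the transition state of the substituted carbon at nitrogen path, 0.86, is smaller than that at the transition state of the substituted carbon at carbon path, 0.98. The alkyne carbons bear a charge of -0.14 e on C6 at the transition state of the substituted carbon at carbon path and a charge of -0.17 e on C5. The same two atoms bear a charge of -0.13 e on C6 at the transition state of the substituted carbon at nitrogen path and a charge of -0.18 e on C5.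

For the level that supplied the geometries, the barrier in electronic energy above the separated molecules at B3LYP-D3(BJ)/def2-SVP in the gas phase on the substituted carbon at carbon path, 8.8 kcal/mol, and that on the substituted carbon at nitrogen path, 9.6 kcal/mol, are about the same.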